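Start with what the forecaster could see: the two structures, the bonds that change, the level, the medium and the question asked. Not a single number of the calculation was in view.

The step as drawn is `C[C:3]1=[CH:2][CH:4]=[CH:7]C1.FC(F)C[CH:6]=[O:8]>>C[C@:3]12C[C@H:7]([CH:4]=[CH:2]1)[O:8][C@H:6]2CC(F)F`. As drawn, from left to right, this step is a hetero-Diels-Alder reaction of a diene with a heterodienophile. Partner A is `C[C:3]1=[CH:2][CH:4]=[CH:7]C1`, which bears C2, C3, C4 and C7, and partner B is `[O:8]=[CH:6]CC(F)F`, which bears C6 and O8.

Reading the drawing: C3 bears the methyl group, and a methylene carbon links it to C7 to close the five-membered ring. C3 and C7 are the ends of the diene, and C2 and C4 are its inner carbons. Partner B is an aldehyde: C6 is doubly bonded to O8 and carries a chain of a methylene carbon and a difluoromethyl carbon. Two bonds form, C3-C6 and C7-O8. In the drawn product C2-C4 rises to a double bond, while C3-C2, C4-C7 and C6-O8 each drop to a single bond. The path is exo, and at the transition state the reacting atoms form a ring of six atoms.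

The forecaster reasoned that the aldehyde carbonyl would be a poor partner with only modest activation. It thought the fluorines at the far end of the chain would lower the carbonyl acceptor level only slightly. The forecaster expected the methyl group on C3 to help electronically. The same methyl group should also hinder the carbon that must form the new bond. The barrier should therefore stand above that of an activated alkene as the two-atom partner. It guessed one figure for that barrier.

For the geometry, the forecaster reasoned that C6 would be the electrophilic end of the carbonyl. It expected the carbon-carbon bond to form at the shorter distance. The carbon-oxygen distance should stay noticeably longer, since the oxygen lone pair region should interact only weakly at long range. It guessed one length for each bond. The forecaster pictured one bond well along and the other still far from formed. It concluded that the transition state would be central.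

Now the calculation, and lengths come first. For the carbon-carbon bond it has C3-C6 at 1.57 Å at the product end of the path and C3-C6 at 2.02 Å at the transition state. The forecast of 2.05 Å for C3-C6 proved 0.03 Å too long, which counts as a hit. On the oxygen side the optimised structure shows C7-O8 at 1.45 Å at the product end of the path and C7-O8 at 2.05 Å at the transition state. The forecast of 2.40 Å for C7-O8 proved 0.35 Å too long.

Next, how far the bonds have come. By bond order is meant the Wiberg bond order in the IAO basis, by charge the IAO charge, at B3LYP-D3(BJ)/def2-SVP. The two forming bonds stand at a bond order of 0.49 for C3-C6 at the transition state and a bond order of 0.35 for C7-O8. Inside partner A the optimised structure holds a bond order of 1.48 for C2-C4, a bond order of 1.29 for C3-C2 and a bond order of 1.39 for C4-C7. The carbonyl of partner B comes in with a bond order of 1.39 for C6-O8. C3-C6 has made 51% of its change in bond order, and C7-O8 has made 38% of its change in bond order. The two forming bonds have made 45% of their change in bond order on average. The blind forecast that the transition state would be central holds: the transition state is central. Along the path the bonds change in one stage.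

The motion across the saddle point is worth a note too, with a single imaginary frequency of 516i cm-1. Of the stretching of the two forming bonds in the imaginary mode, C3-C6 makes up 66%.

Then the charge. Partner A has given up 0.28 e of charge at the transition state, and partner B has taken up 0.28 e of charge at the transition state. At the diene end the calculation has -0.16 e on C7 at the reactant end of the path and 0.01 e on C7 at the transition state. For the aldehyde carbon the pair is 0.27 e on C6 at the reactant end of the path and 0.14 e on C6 at the transition state. Its oxygen carries -0.38 e on O8 at the reactant end of the path and -0.48 e on O8 at the transition state.

Energies come last. Unless something else is named, barriers are counted from the separated molecules and given in electronic energy, in the gas phase, at ωB97M-V/def2-TZVP//B3LYP-D3(BJ)/def2-SVP. Bending the first molecule into its saddle-point shape takes an electronic distortion energy of partner A of 23.7 kcal/mol at B3LYP-D3(BJ)/def2-SVP in the gas phase. The second molecule needs an electronic distortion energy of partner B of 17.4 kcal/mol at B3LYP-D3(BJ)/def2-SVP in the gas phase. Against these stands an electronic interaction energy of -24.3 kcal/mol between the two distorted partners at the transition state at B3LYP-D3(BJ)/def2-SVP in the gas phase. The 23.7 kcal/mol of electronic energy to distort partner A, the 17.4 kcal/mol of electronic energy to distort partner B and the electronic interaction energy of -24.3 kcal/mol between them add up to the barrier of 16.8 kcal/mol in electronic energy above the separated molecules at B3LYP-D3(BJ)/def2-SVP in the gas phase.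

Across the whole step the calculation gives a reaction energy of -13.9 kcal/mol between the separate, relaxed molecules of the two sides, in electronic energy at ωB97M-V/def2-TZVP//B3LYP-D3(BJ)/def2-SVP in the gas phase. What remains is a barrier that comes to 20.1 kcal/mol above the separated molecules, in electronic energy at ωB97M-V/def2-TZVP//B3LYP-D3(BJ)/def2-SVP in the gas phase. The blind forecast of 24.0 kcal/mol for the barrier in electronic energy above the separated molecules at ωB97M-V/def2-TZVP//B3LYP-D3(BJ)/def2-SVP in the gas phase proved 3.9 kcal/mol too high.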